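`c1cc([C:7]2=[CH:11][C@H:6]3[CH:2]=[CH:3][C@@H:10]2[CH2:9][CH2:4]3)ccn1`

What sits at the atoms that react? C10 and C6 are the two bridgeheads of the bicyclic reactant, each bearing one hydrogen, and each holds one end of a bridge of two methylene carbons, C9 on C10 and C4 on C6. Next to C10 stands C7, which carries a pyridine ring, joined through the carbon opposite its nitrogen. Next to C6 stands C11, which bears a hydrogen.

As drawn, the step is `c1cc([C:7]2=[CH:11][C@H:6]3[CH:2]=[CH:3][C@@H:10]2[CH2:9][CH2:4]3)ccn1>>c1cc(-[c:7]2[cH:10][cH:3][cH:2][cH:6][cH:11]2)ccn1.[CH2:9]=[CH2:4]`.

As drawn, from left to right, this step is a retro-Diels-Alder loss of an alkene from a bicyclooctadiene to an arene.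

What stands on each side? The left side holds one molecule, `[CH:2]1=[CH:3][C@@H:10]2[CH2:9][CH2:4][C@H:6]1[CH:11]=[C:7]2c1ccncc1`, in which three bridges link C10 and C6: C9 and C4; C3 and C2, joined by a double bond; C7 and C11, joined by a double bond. The right side holds two molecules: `[cH:2]1[cH:3][cH:10][c:7](-c2ccncc2)[cH:11][cH:6]1`, a pyridine ring carrying a phenyl ring whose six carbons are C7, C10, C3, C2, C6 and C11, attached through C7; and `[CH2:9]=[CH2:4]`, ethene, made of C9 and C4.

Which bonds change? C10-C9 and C6-C4 break. No pair of atoms that stood apart in the reactant is joined in the products. C4-C9 rises to a double bond. C10-C3, C10-C7, C2-C6 and C6-C11, single in the reactant, become bonds of the phenyl ring, as do C3-C2 and C11-C7, double in the reactant.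

Both levels are run on one set of geometries, from B3LYP-D3(BJ)/def2-SVP; a reaction energy is the difference between the separate, relaxed molecules of the two sides; electronic energies in the gas phase are used throughout.

The reaction energy of this step is -1.6 kcal/mol at B3LYP-D3(BJ)/def2-SVP, -7.8 kcal/mol at B3LYP-D3(BJ)/def2-TZVP: the reaction energy shifts by -6.2 kcal/mol.

For this class (174 counted steps), the shift has its median at -6.1 kcal/mol; -6.5 kcal/mol to -5.8 kcal/mol holds eight of ten; this step, one of those counted, lies inside that span.

Given a further step of the class, take 6.1 kcal/mol off its reaction energy at B3LYP-D3(BJ)/def2-SVP to estimate the one at B3LYP-D3(BJ)/def2-TZVP, give or take 0.4 kcal/mol (how far that span reaches from its median); what the margin covers is the shift's spread among the counted steps, not the error of either level.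

On this step: -1.6 kcal/mol less 6.1 kcal/mol gives -7.7 kcal/mol; the value computed at B3LYP-D3(BJ)/def2-TZVP is -7.8 kcal/mol; the two values lie 0.1 kcal/mol apart, inside the margin; if the 6.1 kcal/mol is left out, the gap comes to 6.2 kcal/mol. This step's reaction energy is better taken from ωB97M-V/def2-TZVP, which on the same geometries gives +1.7 kcal/mol.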